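`CO/[CH:2]=[CH:1]/[CH:9]=[CH2:4].C[C:8](C=O)=[CH2:6]`

Six atoms make up the ring in which the bonds change at the saddle point: C2, C1, C9, C4, C6 and C8. They belong to this reaction: `CO/[CH:2]=[CH:1]/[CH:9]=[CH2:4].C[C:8](C=O)=[CH2:6]>>CO[C@@H:2]1[CH:1]=[CH:9][CH2:4][CH2:6][C@@:8]1(C)C=O`. As drawn, from left to right, this step is a Diels-Alder reaction. Read off the drawing, C4-C6 and C2-C8 are the two new bonds, and they close a six-membered ring in the product. C1-C2 drops to a single bond, as do C4-C9 and C6-C8, while C9-C1 rises to a double bond. The methoxy group stands on C2, and C8 carries a methyl and a formyl group. The transition state is exo, with the formyl group s-cis to the C6-C8 double bond.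

For anyone planning to make this ring, three things are open. How high is the barrier? What is the reaction energy? How far do those two numbers differ from level to level?

The saddle point and the minima on both sides were optimised at B3LYP-D3(BJ)/def2-SVP, and every other level here is a single point on those geometries. What follows is electronic energy at B3LYP-D3(BJ)/def2-SVP in the gas phase, with each barrier counted from the separated molecules, wherever nothing else is named. For this step the calculation arrives at a barrier that comes to 10.2 kcal/mol in electronic energy above the separated molecules at B3LYP-D3(BJ)/def2-SVP in the gas phase. Going across to the product, the step has a reaction energy that comes to -35.0 kcal/mol in electronic energy between the separate, relaxed molecules of the two sides at B3LYP-D3(BJ)/def2-SVP in the gas phase.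

Now the levels in turn, starting with the same basis set. Leaving the dispersion term off, the calculation on the same geometries has a barrier that comes to 20.1 kcal/mol in electronic energy above the separated molecules at B3LYP/def2-SVP//B3LYP-D3(BJ)/def2-SVP in the gas phase. The same level has a reaction energy that comes to -25.2 kcal/mol in electronic energy between the separate, relaxed molecules of the two sides at B3LYP/def2-SVP//B3LYP-D3(BJ)/def2-SVP in the gas phase. At B3LYP-D3(BJ)/def2-SVP, in electronic energy, the D3(BJ) dispersion term lowers the barrier, counted from the separated molecules, by 9.9 kcal/mol.

On the second basis set, with the dispersion term on, the calculation yields a barrier that comes to 9.4 kcal/mol in electronic energy above the separated molecules at B3LYP-D3(BJ)/6-31G(d)//B3LYP-D3(BJ)/def2-SVP in the gas phase. Beside it stands a reaction energy that comes to -35.0 kcal/mol in electronic energy between the separate, relaxed molecules of the two sides at B3LYP-D3(BJ)/6-31G(d)//B3LYP-D3(BJ)/def2-SVP in the gas phase. As for the shift, with B3LYP-D3(BJ)/def2-SVP as the reference, B3LYP-D3(BJ)/6-31G(d)//B3LYP-D3(BJ)/def2-SVP moves the barrier, counted from the separated molecules, by no more than 0.8 kcal/mol, in electronic energy in the gas phase: the two values count as about the same. The second basis set with the term off has a barrier that comes to 19.3 kcal/mol in electronic energy above the separated molecules at B3LYP/6-31G(d)//B3LYP-D3(BJ)/def2-SVP in the gas phase. Beside that stands a reaction energy that comes to -25.2 kcal/mol in electronic energy between the separate, relaxed molecules of the two sides at B3LYP/6-31G(d)//B3LYP-D3(BJ)/def2-SVP in the gas phase. With B3LYP-D3(BJ)/def2-SVP as the reference, B3LYP/6-31G(d)//B3LYP-D3(BJ)/def2-SVP gives a barrier, counted from the separated molecules, that is 9.1 kcal/mol higher, in electronic energy in the gas phase.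

Two other levels remain. The first of them puts forward a barrier that comes to 13.9 kcal/mol in electronic energy above the separated molecules at M06-2X/6-31G(d)//B3LYP-D3(BJ)/def2-SVP in the gas phase. That level also has a reaction energy that comes to -41.9 kcal/mol in electronic energy between the separate, relaxed molecules of the two sides at M06-2X/6-31G(d)//B3LYP-D3(BJ)/def2-SVP in the gas phase. With B3LYP-D3(BJ)/def2-SVP as the reference, M06-2X/6-31G(d)//B3LYP-D3(BJ)/def2-SVP gives a barrier, counted from the separated molecules, that is 3.7 kcal/mol higher, in electronic energy in the gas phase. The second has a barrier that comes to 16.2 kcal/mol in electronic energy above the separated molecules at ωB97X-D/6-311+G(d,p)//B3LYP-D3(BJ)/def2-SVP in the gas phase. It pairs this with a reaction energy that comes to -37.8 kcal/mol in electronic energy between the separate, relaxed molecules of the two sides at ωB97X-D/6-311+G(d,p)//B3LYP-D3(BJ)/def2-SVP in the gas phase. With B3LYP-D3(BJ)/def2-SVP as the reference, ωB97X-D/6-311+G(d,p)//B3LYP-D3(BJ)/def2-SVP gives a barrier, counted from the separated molecules, that is 6.0 kcal/mol higher, in electronic energy in the gas phase.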